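The forecaster pictured the acetyl group sliding from carbon to oxygen in a single move. That is the plain reading of the drawn structures. The starting material is `CC(=O)C(N)(N)C(N)=O`, with labels `C[C:1](=O)[C:7](N)(N)[C:9](N)=[O:5]`. C7 is a carbon with four substituents: two amino groups, the acetyl group through C1, and the amide group through C9. The product is `CC(=O)OC(N)=C(N)N`, with labels `C[C:1](=O)[O:5][C:9](N)=[C:7](N)N`. To get there, C7-C1 breaks and C1-O5 forms. In the drawings, C7-C9 rises to a double bond and C9-O5 drops to a single bond. The four reacting atoms C1, C7, C9 and O5 close a ring of four at the transition state, with C1 passing between the carbon it leaves and the oxygen it reaches.

On the barrier, the forecaster reasoned in two directions. It thought that a ring of four atoms would be a costly shape for a transition state, and that a shift across a three-atom fragment should have poor orbital overlap. Against that, the forecaster argued that the two amino groups on C7 would push electron density toward the acetyl group and make it easy to displace. The forecaster judged the amide oxygen to be a reasonable nucleophile toward the ketone carbon, because the nitrogen on C9 was thought to feed the carbonyl group. It also expected the product to be attractive in energy, which should pull the barrier below that of an unactivated shift of this kind.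

On the geometry, the forecaster assumed that bond making and bond breaking in the same ring would come with a balanced driving force. It therefore expected a central transition state, with C1 about midway between its two partners. Both changing bonds should then be stretched beyond ordinary bond lengths, and the forecaster guessed a value for each.

Now the geometry from the calculation. The bond that has to go starts as C7-C1 measuring 1.56 Å at the reactant end of the path. The saddle point shows lengths of 1.66 Å for C1-O5 and 2.11 Å for C7-C1 at the transition state. The new bond ends as C1-O5 measuring 1.37 Å at the product end of the path. As for the course of the path, along the path the bonds change in one stage.

How far have the bonds changed at the saddle point? A word on definitions: bond orders are Wiberg bond orders in the IAO basis and charges are IAO charges, at B3LYP-D3(BJ)/def2-SVP. The calculation gives C1-O5 with a bond order of 0.58 at the transition state and C7-C1 with a bond order of 0.37. The two other bonds of the ring appear as C7-C9 with a bond order of 1.17 and C9-O5 with a bond order of 1.22. By this count, the two forming and breaking bonds have made 58% of their change in bond order on average.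

The charges on the migrating carbon and its two partners come next. The calculation gives 0.38 e on C1 at the reactant end of the path and 0.42 e on C1 at the transition state. For the carbon left by the acetyl group it gives 0.14 e on C7 at the reactant end of the path and 0.04 e on C7 at the transition state. For the oxygen it gives -0.50 e on O5 at the reactant end of the path and -0.42 e on O5 at the transition state.

What remains is the energy. On the convention: what follows is electronic energy at ωB97M-V/def2-TZVP on geometries from B3LYP-D3(BJ)/def2-SVP in the gas phase wherever nothing else is named, with each barrier counted from the minimum at the reactant end of the path. The calculation gives a barrier of 50.1 kcal/mol in electronic energy above the minimum at the reactant end of the path at ωB97M-V/def2-TZVP//B3LYP-D3(BJ)/def2-SVP in the gas phase. For the whole step it gives a reaction energy of 22.1 kcal/mol in electronic energy between the minima at the two ends of the path at ωB97M-V/def2-TZVP//B3LYP-D3(BJ)/def2-SVP in the gas phase. At this level the step is clearly uphill, contrary to the forecaster's guesses of a product attractive in energy and a balanced driving force.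

The verdicts, item by item. On the barrier: the blind forecast of 36.0 kcal/mol for the barrier in electronic energy above the minimum at the reactant end of the path at ωB97M-V/def2-TZVP//B3LYP-D3(BJ)/def2-SVP in the gas phase came out 14.1 kcal/mol too low. On the position of the transition state: the blind forecast that the transition state would be central holds: the transition state is central. On the forming bond: the blind forecast of 1.85 Å for C1-O5 at the transition state came out 0.19 Å too long. On the breaking bond: the forecast of 2.05 Å for C7-C1 came out 0.06 Å too short, which counts as a hit.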